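The forecaster thought at once of a cycloaddition, in which a diene would close a ring with an alkene. The whole change is `F[C:8]([CH:3]=[CH2:9])=[CH2:6].COC(=O)[CH:4]=[CH2:5]>>COC(=O)[C@@H:4]1[CH2:9][CH:3]=[C:8](F)[CH2:6][CH2:5]1`. As drawn, C9-C4 forms and C6-C5 forms, and the product carries a ring of six atoms with the fluorine on its double bond and the ester group on a saturated carbon. To fix the names, partner A is `[CH2:9]=[CH:3][C:8](=[CH2:6])F`, which bears C3, C6, C8 and C9, and partner B is `[CH2:5]=[CH:4]C(=O)OC`, which bears C4 and C5.

Which of the two new bonds would be the shorter one at the saddle point? The forecaster reasoned that the fluorine on C8 should make C9 the more nucleophilic end of the diene, which is probably a mistake, since a pi donor on C8 favours C6. It reasoned that the ester group should make C5 the more electrophilic carbon of the alkene. On its own reading of the diene, the forecaster judged that the stronger pull would therefore be between C9 and C5, a pairing that this path does not make. From that supposed mismatch it expected an uneven transition state. The forecaster pictured C6-C5 as the tighter contact, and it thought that C9-C4 would stay longer because C4 bears the ester group and should be the poorer partner for C9.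

How high would the climb be? The forecaster assumed that the barrier would lie where barriers for such pairs of molecules usually lie in its memory. It reasoned that the supposedly mismatched pairing and the weak help from fluorine should push this one somewhat above the isomer that it took to be matched.

Where on the path would the saddle point sit? The forecaster argued that the forming bonds would still be long against those of the product and that the reaction should release energy, so it expected an early transition state.

Now the calculation, beginning with the geometry. The reacting atoms form a ring of six atoms at the saddle point, in the endo arrangement, with the ester carbonyl group s-cis to the reacting double bond beside it, and the optimised structure has a single imaginary frequency of 445i cm-1. The contact at the ester-bearing carbon comes out as a C9-C4 distance of 2.45 Å at the transition state. The forecast of 2.35 Å for C9-C4 came out 0.10 Å too short, which counts as a hit. In the finished ring the same pair of atoms stands at a C9-C4 distance of 1.54 Å at the product end of the path.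

The other contact joins the methylene end next to the fluorinated carbon with the free end of the alkene. There the saddle point shows a C6-C5 distance of 2.11 Å at the transition state. On this distance, the forecast of 2.15 Å for C6-C5 came out 0.04 Å too long, which counts as a hit. The product has a C6-C5 distance of 1.53 Å at the product end of the path.

What does the vibration along the path look like? In it, C6-C5 makes up 64% of the stretching of the two forming bonds in the imaginary mode, while C9-C4 makes up 36% of the stretching of the two forming bonds in the imaginary mode.

Next comes the question of the energy, and a convention is needed for it: barriers are counted from the separated molecules; unless something else is named they are given in electronic energy, in the gas phase, at B3LYP-D3(BJ)/def2-TZVP//B3LYP-D3(BJ)/def2-SVP. At the level of the geometry itself the calculation finds a barrier in electronic energy above the separated molecules at B3LYP-D3(BJ)/def2-SVP in the gas phase that comes to 11.1 kcal/mol. That figure can be taken apart into what each molecule pays to reach its shape at the saddle point and what the two win from each other. On the cost side, the electronic distortion energy of partner A at B3LYP-D3(BJ)/def2-SVP in the gas phase, 18.6 kcal/mol, is larger than that of partner B, 8.9 kcal/mol. Against this stands an electronic interaction energy of -16.3 kcal/mol between the two distorted partners at the transition state at B3LYP-D3(BJ)/def2-SVP in the gas phase. With the bigger basis set the reaction has a barrier in electronic energy above the separated molecules at B3LYP-D3(BJ)/def2-TZVP//B3LYP-D3(BJ)/def2-SVP in the gas phase that comes to 14.9 kcal/mol. For the height of the climb, the blind forecast of 19.0 kcal/mol for the barrier in electronic energy above the separated molecules at B3LYP-D3(BJ)/def2-TZVP//B3LYP-D3(BJ)/def2-SVP in the gas phase came out 4.1 kcal/mol too high. The reaction as a whole comes with a -38.8 kcal/mol reaction energy in electronic energy between the separate, relaxed molecules of the two sides at B3LYP-D3(BJ)/def2-TZVP//B3LYP-D3(BJ)/def2-SVP in the gas phase.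

How far have the bonds come when the top is reached? A word on the measure: bond orders are Wiberg bond orders in the IAO basis and charges are IAO charges, at B3LYP-D3(BJ)/def2-SVP. By that measure C6-C5 has made 43% of its change in bond order at the transition state, and C9-C4 has made 25% of its change in bond order. For the pair, the two forming bonds have made 34% of their change in bond order on average. The bonds of the old pi systems can be read in the same way: the alkene shows a C4-C5 bond order of 1.47, and the middle bond of the diene shows a C3-C8 bond order of 1.31. As to the place of the saddle point on the path, the blind forecast that the transition state would be early holds: this is an early transition state. On the same geometries the more reliable ωB97M-V/def2-TZVP gives this step a barrier of 18.0 kcal/mol and a reaction energy of -47.2 kcal/mol.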